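Let me take the structures as they stand. The step is `C/[CH:4]=[CH:1]/[CH:6]=[CH:8]/C.c1cc(C[CH:7]=[O:5])co1>>C[C@@H:4]1[CH:1]=[CH:6][C@H:8](C)[O:5][C@@H:7]1Cc1ccoc1`. One methyl group sits on C4 and one on C8, the two ends of the diene `C/[CH:4]=[CH:1]/[CH:6]=[CH:8]/C`. C1 and C6, the inner carbons, carry only hydrogen. In the partner `[O:5]=[CH:7]Cc1ccoc1`, C7 is the aldehyde carbon, double-bonded to O5. A methylene group joins C7 to a furan ring.

The step drawn here, read from left to right, is a hetero-Diels-Alder reaction of a diene with a heterodienophile.

Now the bonds, one at a time. C4-C7 forms. C8-O5 forms. That makes two new bonds. C7-O5 drops to a single bond. C4-C1 drops to a single bond. C6-C8 drops to a single bond. C1-C6 rises to a double bond. I check the product: C4, C1, C6, C8, O5 and C7 make a six-membered ring, with methyl groups on C4 and C8 and the furan side chain on C7. Good, the atoms are settled.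

The saddle point and the minima on both sides were optimised at B3LYP-D3(BJ)/def2-SVP. At the saddle point the reacting atoms form a ring of six atoms, and the shape is endo. Every other level here is a single point on those geometries.

So I have my questions. How high is the barrier? What reaction energy belongs to the step? What does each further level give for these two quantities, and how large is each shift in the barrier?

I fix the convention now: what follows is electronic energy at B3LYP-D3(BJ)/def2-SVP in the gas phase, with each barrier counted from the separated molecules, wherever nothing else is named. The calculation gives a 16.5 kcal/mol barrier at B3LYP-D3(BJ)/def2-SVP in the gas phase, in electronic energy, above the separated molecules. For the whole step it finds a reaction energy of -25.4 kcal/mol at B3LYP-D3(BJ)/def2-SVP in the gas phase, in electronic energy, between the separate, relaxed molecules of the two sides.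

I take M06-2X/def2-TZVP next. This single point yields a 22.3 kcal/mol barrier at M06-2X/def2-TZVP//B3LYP-D3(BJ)/def2-SVP in the gas phase, in electronic energy, above the separated molecules. The step itself comes out with a reaction energy of -27.3 kcal/mol at M06-2X/def2-TZVP//B3LYP-D3(BJ)/def2-SVP in the gas phase, in electronic energy, between the separate, relaxed molecules of the two sides. I note the shift: with B3LYP-D3(BJ)/def2-SVP as the reference, M06-2X/def2-TZVP//B3LYP-D3(BJ)/def2-SVP gives a barrier, counted from the separated molecules, that is 5.8 kcal/mol higher, in electronic energy in the gas phase.

One level remains, ωB97X-D/6-311+G(d,p). Here the saddle point stands at a 20.8 kcal/mol barrier at ωB97X-D/6-311+G(d,p)//B3LYP-D3(BJ)/def2-SVP in the gas phase, in electronic energy, above the separated molecules. The two sides of the step are separated by a reaction energy of -27.1 kcal/mol at ωB97X-D/6-311+G(d,p)//B3LYP-D3(BJ)/def2-SVP in the gas phase, in electronic energy, between the separate, relaxed molecules of the two sides. I note this shift too: with B3LYP-D3(BJ)/def2-SVP as the reference, ωB97X-D/6-311+G(d,p)//B3LYP-D3(BJ)/def2-SVP gives a barrier, counted from the separated molecules, that is 4.3 kcal/mol higher, in electronic energy in the gas phase.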